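I start with the drawing: `C[C:3](=[CH2:5])/[CH:4]=[CH:7]/COC/[CH:1]=[CH:6]/F>>C[C:3]1=[CH:4][C@H:7]2COC[C@@H:1]2[C@@H:6](F)[CH2:5]1`. C3 carries a methyl group. C5 is a bare methylene end, joined to C3 by a double bond. C4 and C7 share the second double bond, and C3 and C4 are linked by a single bond. C1 and C6 share the third double bond. The fluorine sits on C6. A chain of methylene, oxygen and methylene ties C7 to C1.

As drawn, from left to right, this step is an intramolecular Diels-Alder reaction.

Which bonds must change? Two bonds form: C5-C6 and C7-C1. C3-C4 rises to a double bond. C5-C3, C4-C7 and C6-C1 each drop to a single bond. The product has a six-membered ring fused to a five-membered ring that holds the oxygen. The ring fusion at the saddle point is trans.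

Now the expectations from the structures. The forecaster reasoned that the fluorine on C6 would activate the alkene only weakly. It reasoned that the methyl on C3 would help a little. The forecaster thought the tether would constrain the approach. It expected the trans arrangement to cost a bit relative to the cis one. For the energy of the whole step, the forecaster reasoned that swapping two pi bonds for two new single bonds would release energy. It expected the trans fusion to add some cost and the closure of the tether to pay some back.

I need a convention before I go on. The level is ωB97M-V/def2-TZVP//B3LYP-D3(BJ)/def2-SVP in the gas phase, the energies are given in electronic energy and a barrier is counted from the reactant at its lowest located minimum, unless something else is named.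

The saddle point stands at a barrier of 31.3 kcal/mol at ωB97M-V/def2-TZVP//B3LYP-D3(BJ)/def2-SVP in the gas phase, in electronic energy, above the reactant at its lowest located minimum. On the barrier, the blind forecast of 27.0 kcal/mol for the barrier in electronic energy above the reactant at its lowest located minimum at ωB97M-V/def2-TZVP//B3LYP-D3(BJ)/def2-SVP in the gas phase was 4.3 kcal/mol too low.

I commit to that number and change the kind of energy. With zero-point energy I get a barrier of 31.4 kcal/mol at ωB97M-V/def2-TZVP//B3LYP-D3(BJ)/def2-SVP in the gas phase, in electronic energy with zero-point energy, above the reactant at its lowest located minimum. Enthalpy gives a barrier of 30.4 kcal/mol at ωB97M-V/def2-TZVP//B3LYP-D3(BJ)/def2-SVP in the gas phase, in enthalpy, above the reactant at its lowest located minimum. Free energy gives a barrier of 34.0 kcal/mol at ωB97M-V/def2-TZVP//B3LYP-D3(BJ)/def2-SVP in the gas phase, in free energy (harmonic, 1 atm), above the reactant at its lowest located minimum.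

The low modes come next. The treatment after Grimme gives each vibration an entropy between that of a harmonic oscillator and that of a free rotor, closer to the rotor the softer the vibration, and it leaves zero-point energy and enthalpy harmonic. With that treatment I reach a barrier of 33.1 kcal/mol at ωB97M-V/def2-TZVP//B3LYP-D3(BJ)/def2-SVP in the gas phase, in free energy (low modes after Grimme, 1 atm), above the reactant at its lowest located minimum.

The standard state is my next switch. The harmonic treatment now has a barrier of 34.0 kcal/mol at ωB97M-V/def2-TZVP//B3LYP-D3(BJ)/def2-SVP in the gas phase, in free energy (harmonic, 1 M), above the reactant at its lowest located minimum. The Grimme treatment has a barrier of 33.1 kcal/mol at ωB97M-V/def2-TZVP//B3LYP-D3(BJ)/def2-SVP in the gas phase, in free energy (low modes after Grimme, 1 M), above the reactant at its lowest located minimum.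

Now I keep the geometries and swap the level. The barrier in electronic energy above the reactant at its lowest located minimum in the gas phase, always with the saddle point and the minima on both sides as optimised at B3LYP-D3(BJ)/def2-SVP, comes to 25.9 kcal/mol at B3LYP-D3(BJ)/def2-SVP, 26.2 kcal/mol at B3LYP-D3(BJ)/6-31G(d), 29.1 kcal/mol at B3LYP-D3(BJ)/def2-TZVP, 29.4 kcal/mol at ωB97X-D/def2-SVP and 31.3 kcal/mol at ωB97M-V/def2-TZVP. I take the geometry's own level as my reference. In electronic energy in the gas phase, the change from B3LYP-D3(BJ)/def2-SVP to B3LYP-D3(BJ)/6-31G(d)//B3LYP-D3(BJ)/def2-SVP moves the barrier, counted from the reactant at its lowest located minimum, by 0.3 kcal/mol: the two values count as about the same. Then, in electronic energy in the gas phase, the change from B3LYP-D3(BJ)/def2-SVP to B3LYP-D3(BJ)/def2-TZVP//B3LYP-D3(BJ)/def2-SVP raises the barrier, counted from the reactant at its lowest located minimum, by 3.2 kcal/mol. I check one more, and in electronic energy in the gas phase, the change from B3LYP-D3(BJ)/def2-SVP to ωB97X-D/def2-SVP//B3LYP-D3(BJ)/def2-SVP raises the barrier, counted from the reactant at its lowest located minimum, by 3.5 kcal/mol.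

Where does the step lead? The path ends with a -41.5 kcal/mol reaction energy at ωB97M-V/def2-TZVP//B3LYP-D3(BJ)/def2-SVP in the gas phase, in electronic energy, between the minima at the two ends of the path. I note a -38.7 kcal/mol reaction energy at B3LYP-D3(BJ)/def2-SVP in the gas phase, in electronic energy, between the minima at the two ends of the path. I also take a -39.8 kcal/mol reaction energy at ωB97M-V/def2-TZVP//B3LYP-D3(BJ)/def2-SVP in the gas phase, in electronic energy, between the reactant and the product, each at its lowest located minimum. The blind forecast of -36.0 kcal/mol for the reaction energy in electronic energy between the reactant and the product, each at its lowest located minimum at ωB97M-V/def2-TZVP//B3LYP-D3(BJ)/def2-SVP in the gas phase was 3.8 kcal/mol too high.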